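`C[Si](C)(C)[N:5]=[N+:3]=[N-:1].COC[CH:2]=[CH2:6]`

Two bonds have to be made here: N5-C6 forms and N1-C2 forms. The reactants are the silyl azide `C[Si](C)(C)[N:5]=[N+:3]=[N-:1]` and the allyl ether `COC[CH:2]=[CH2:6]`. In the azide, N5 carries the trimethylsilyl group, N3 is the middle nitrogen with the formal positive charge, and N1 is the open end with the formal negative charge. In the alkene, C2 carries the methoxymethyl arm and C6 is the plain methylene end. The silylated nitrogen therefore joins the unsubstituted carbon, and the free end of the azide joins the substituted one. Along the way C6-C2 drops to a single bond, and so does N5-N3. The product is `COC[C@H:2]1[N:1]=[N:3][N:5]([Si](C)(C)C)[CH2:6]1`. At the saddle point the reacting atoms N1, N3, N5, C6 and C2 form a ring of five atoms.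

For anyone planning around this step, the questions are plain. How high is the climb from the two free molecules to that saddle point? What does ring closure give back? And how much does the answer move when another level is put on the same set of structures? The saddle point and the minima on both sides were optimised at B3LYP-D3(BJ)/def2-SVP; every other level is a single point on those structures. As a convention, energies are given in electronic energy at B3LYP-D3(BJ)/def2-SVP in the gas phase, unless something else is named, and a barrier is counted from the separated molecules.

With the geometry's own level the calculation gives a 16.6 kcal/mol barrier in electronic energy above the separated molecules at B3LYP-D3(BJ)/def2-SVP in the gas phase. For what comes back on ring closure it gives a reaction energy in electronic energy between the separate, relaxed molecules of the two sides at B3LYP-D3(BJ)/def2-SVP in the gas phase that comes to -23.6 kcal/mol.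

The nearest relative by name comes next, and there the calculation gives a 23.9 kcal/mol barrier in electronic energy above the separated molecules at B3LYP/def2-SVP//B3LYP-D3(BJ)/def2-SVP in the gas phase. Set against the starting value, in electronic energy in the gas phase, the change from B3LYP-D3(BJ)/def2-SVP to B3LYP/def2-SVP//B3LYP-D3(BJ)/def2-SVP raises the barrier, counted from the separated molecules, by 7.3 kcal/mol. For the ring closure the calculation gives a reaction energy in electronic energy between the separate, relaxed molecules of the two sides at B3LYP/def2-SVP//B3LYP-D3(BJ)/def2-SVP in the gas phase that comes to -14.7 kcal/mol.

Then come the two levels with the other basis set. One of them gives a 19.4 kcal/mol barrier in electronic energy above the separated molecules at PBE0-D3(BJ)/def2-TZVP//B3LYP-D3(BJ)/def2-SVP in the gas phase. By the calculation, in electronic energy in the gas phase, the change from B3LYP-D3(BJ)/def2-SVP to PBE0-D3(BJ)/def2-TZVP//B3LYP-D3(BJ)/def2-SVP raises the barrier, counted from the separated molecules, by 2.8 kcal/mol. Alongside it stands a reaction energy in electronic energy between the separate, relaxed molecules of the two sides at PBE0-D3(BJ)/def2-TZVP//B3LYP-D3(BJ)/def2-SVP in the gas phase that comes to -24.8 kcal/mol.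

For the remaining level the calculation gives a 24.2 kcal/mol barrier in electronic energy above the separated molecules at ωB97X-D/def2-TZVP//B3LYP-D3(BJ)/def2-SVP in the gas phase. Its companion value is a reaction energy in electronic energy between the separate, relaxed molecules of the two sides at ωB97X-D/def2-TZVP//B3LYP-D3(BJ)/def2-SVP in the gas phase that comes to -22.9 kcal/mol. Against the geometry's own level, in electronic energy in the gas phase, the change from B3LYP-D3(BJ)/def2-SVP to ωB97X-D/def2-TZVP//B3LYP-D3(BJ)/def2-SVP raises the barrier, counted from the separated molecules, by 7.6 kcal/mol.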